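This case starts at the reactant end of the path, with two molecules and every bond still as drawn. The step is `C/[N+:4]([O-:8])=[CH:9]/C1CC1.C1CC1[N:5]=[CH2:6]>>C[N:4]1[O:8][CH2:6][N:5](C2CC2)[C@H:9]1C1CC1`. The step drawn here, read from left to right, is a 1,3-dipolar cycloaddition of a nitrone to an imine.

The nitrone is `C/[N+:4]([O-:8])=[CH:9]/C1CC1`. In it N4 carries a methyl group and the formal positive charge, O8 is bonded to N4 and carries the formal negative charge, and N4 is double-bonded to C9, which holds a hydrogen and a cyclopropyl group. The imine is `C1CC1[N:5]=[CH2:6]`, in which N5 bears a cyclopropyl group and is double-bonded to C6, a methylene end.

The structure on the right is `C[N:4]1[O:8][CH2:6][N:5](C2CC2)[C@H:9]1C1CC1`, with a ring of five atoms: N4, O8, C6, N5 and C9. Two bonds form, C9-N5 and O8-C6, and each joins an atom of the nitrone to an atom of the imine. C9-N4 drops to a single bond, and N5-C6 drops to a single bond. In the drawn ring, C9 is bonded to both nitrogen atoms, and the formal charges on N4 and O8 are gone.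

In the calculation the reacting atoms form a ring of five atoms at the transition state, and its shape is endo, with the cyclopropyl group on N5 pointing to the side of N4, the dipole's middle atom. The drawing leaves open how high the barrier stands and where the transition state lies.

In what follows, unless the sentence names something else, read every energy as electronic energy at B3LYP-D3(BJ)/def2-SVP in the gas phase and every barrier as measured from the complex of the two partners. Likewise, bond orders are Wiberg bond orders in the IAO basis and charges are IAO charges. In the calculation, the path has a single stage.

Where do the atoms of C9-N5 and O8-C6 stand at a point on the way up? 26% into the stretch of the path in which the bonds change, the electronic energy at B3LYP-D3(BJ)/def2-SVP in the gas phase stands at 10.5 kcal/mol above the complex of the two partners; C9-N5 is 2.32 Å long (bond order 0.13), O8-C6 is 2.29 Å long (0.16). What do C9-N5 and O8-C6 show at the saddle point? 53% into that stretch the energy stands at 16.6 kcal/mol; C9-N5 is 1.96 Å long (bond order 0.44), O8-C6 is 2.05 Å long (0.40). From the point at 53% of that stretch the energy has 27.9 kcal/mol yet to fall to the minimum at the product end of the path. The calculation gives a -11.3 kcal/mol reaction energy at B3LYP-D3(BJ)/def2-SVP in the gas phase, in electronic energy, between the minima at the two ends of the path.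

How high is the barrier? The step has a 16.6 kcal/mol barrier at B3LYP-D3(BJ)/def2-SVP in the gas phase, in electronic energy, above the complex of the two partners, beside a 17.6 kcal/mol barrier at ωB97M-V/def2-TZVP//B3LYP-D3(BJ)/def2-SVP in the gas phase, in electronic energy, above the complex of the two partners.

Where does the transition state lie? The two forming bonds have made 43% of their change in bond order at the transition state, on average: by that measure (under 40% early, over 60% late) it is central; where it lies on the way, in per cent of the stretch, is another measure. On the second measure, 53% of the stretch of the path in which the bonds change lies before the transition state.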